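Which bonds have to be made, and which broken, on the way across `COC(=O)C[N+:5](=[CH2:7])[O-:6].Fc1ccccc1[C:4]#[CH:1]>>COC(=O)C[N:5]1[CH2:7][CH:1]=[C:4](c2ccccc2F)[O:6]1`? C7 is the methylene carbon on N5, O6 is the oxygen on N5, and C1 and C4 are the two alkyne carbons, with the fluorophenyl ring on C4. Two bonds form: C7-C1 and O6-C4. No bond is drawn as breaking outright. C7-N5 drops to a single bond. C1-C4, drawn triple on the left, stands double on the right. The formal charges on N5 and O6 are gone from the drawn product, which holds a ring of five atoms: N5, C7, C1, C4 and O6. The ester side chain stays on N5 throughout.

The step drawn here, read from left to right, is a 1,3-dipolar cycloaddition of a nitrone to an alkyne.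

What has to be known about the geometry before any energy is trusted? At the saddle point the reacting atoms form a ring of five atoms. That saddle point and the minima on both sides were optimised at B3LYP-D3(BJ)/def2-SVP, and every other level here is a single point on those geometries. The open questions can now be put. How high is the barrier at the level of the geometries? How far from that number does each of the other levels stand, and in which direction?

What follows is electronic energy at B3LYP-D3(BJ)/def2-SVP in the gas phase, with each barrier counted from the separated molecules, wherever nothing else is named.

Take the differences before the barriers, and start with the level whose name departs from the reference in the basis set alone. With B3LYP-D3(BJ)/def2-SVP as the reference, B3LYP-D3(BJ)/def2-TZVP//B3LYP-D3(BJ)/def2-SVP gives a barrier, counted from the separated molecules, that is 5.9 kcal/mol higher, in electronic energy in the gas phase. The two remaining levels carry another functional and the same basis set as that one. For the first of them, with B3LYP-D3(BJ)/def2-SVP as the reference, M06-2X/def2-TZVP//B3LYP-D3(BJ)/def2-SVP gives a barrier, counted from the separated molecules, that is 7.6 kcal/mol higher, in electronic energy in the gas phase. For the second, with B3LYP-D3(BJ)/def2-SVP as the reference, PBE0-D3(BJ)/def2-TZVP//B3LYP-D3(BJ)/def2-SVP gives a barrier, counted from the separated molecules, that is 4.5 kcal/mol higher, in electronic energy in the gas phase.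

What, then, are the barriers themselves, in the same order? The reference stands at a barrier of 2.5 kcal/mol at B3LYP-D3(BJ)/def2-SVP in the gas phase, in electronic energy, above the separated molecules. Next comes a barrier of 8.4 kcal/mol at B3LYP-D3(BJ)/def2-TZVP//B3LYP-D3(BJ)/def2-SVP in the gas phase, in electronic energy, above the separated molecules. The calculation then has a barrier of 10.1 kcal/mol at M06-2X/def2-TZVP//B3LYP-D3(BJ)/def2-SVP in the gas phase, in electronic energy, above the separated molecules. The fourth entry is a barrier of 7.0 kcal/mol at PBE0-D3(BJ)/def2-TZVP//B3LYP-D3(BJ)/def2-SVP in the gas phase, in electronic energy, above the separated molecules.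

A barrier covers only the way up to the saddle point. A sceptic still has to ask where the product lies, level by level, against the separated reactants. The reference gives a -57.1 kcal/mol reaction energy at B3LYP-D3(BJ)/def2-SVP in the gas phase, in electronic energy, between the separate, relaxed molecules of the two sides. Its neighbour in the order gives a -47.6 kcal/mol reaction energy at B3LYP-D3(BJ)/def2-TZVP//B3LYP-D3(BJ)/def2-SVP in the gas phase, in electronic energy, between the separate, relaxed molecules of the two sides. Then stands a -54.2 kcal/mol reaction energy at M06-2X/def2-TZVP//B3LYP-D3(BJ)/def2-SVP in the gas phase, in electronic energy, between the separate, relaxed molecules of the two sides. The fourth value is a -56.9 kcal/mol reaction energy at PBE0-D3(BJ)/def2-TZVP//B3LYP-D3(BJ)/def2-SVP in the gas phase, in electronic energy, between the separate, relaxed molecules of the two sides.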